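A single hydrogen stands on the carbon end of the one reactant, and two ring methylene groups flank the carbonyl carbon of the other, in the reaction as drawn: `[CH:9]#[N+:4][S-:3].C1C[C:1](=[O:2])C1>>C1C[C:1]2(C1)[S:3][N:4]=[CH:9][O:2]2`. As drawn, from left to right, this step is a 1,3-dipolar cycloaddition of a nitrile sulfide to a carbonyl group.

The nitrile sulfide, `[CH:9]#[N+:4][S-:3]`, is a chain of three heavy atoms. C9 bears the hydrogen and is joined by a triple bond to N4, which carries a positive formal charge. N4 is joined by a single bond to S3, which carries a negative formal charge and no further substituent. The two charges stand on neighbouring atoms, and the molecule as a whole is neutral. The two ends of the chain, C9 and S3, take up new bonds, whereas N4 forms none. The ketone, `C1C[C:1](=[O:2])C1`, is cyclobutanone: a four-membered ring of carbon atoms in which C1 is the carbonyl carbon, doubly bonded to O2 and singly bonded to two of the three methylene groups of the ring. These methylene groups take part in no bond change, and the ring carries no substituent.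

Two bonds form, each between one end of the chain and one atom of the carbonyl group. C9-O2 joins the carbon end to the carbonyl oxygen, and S3-C1 joins the sulfur end to the carbonyl carbon. No bond breaks outright; the remaining changes are changes of bond order. O2-C1 drops to a single bond. C9-N4, a triple bond in the reactant as drawn, is a double bond in the product. The nitrogen-sulfur bond is single on both sides.

The product, `C1C[C:1]2(C1)[S:3][N:4]=[CH:9][O:2]2`, holds a new five-membered ring of O2, C9, N4, S3 and C1, and it carries no formal charges. C1 now bears O2 and S3 besides its two methylene neighbours, and it is the spiro centre shared by the new ring and the four-membered ring. C9 keeps its hydrogen.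

Both barriers count from the separated molecules, at B3LYP-D3(BJ)/def2-SVP, with geometries and harmonic frequencies of that level, as ideal gases at 298.15 K and 1 atm each; in this class two molecules meet at the saddle point. Added here are the changes in zero-point energy and thermal enthalpy and the entropy term, which is minus the temperature times the change in entropy. A correction of +13.3 kcal/mol leads from 6.5 kcal/mol in electronic energy to 19.8 kcal/mol in free energy. By itself the entropy term is +12.5 kcal/mol: two molecules that moved freely are one unit at the saddle point, and that motion is now vibration. 42 reactions of the class are counted: their median correction is +13.8 kcal/mol, and four of five run from +12.3 kcal/mol to +15.1 kcal/mol; here it lies inside that range. A margin of 1.5 kcal/mol around the electronic barrier plus 13.8 kcal/mol took in at least four in five of these reactions: keep it for a further reaction. Here: 20.3 kcal/mol by the sum, 19.8 kcal/mol by the calculation: 0.5 kcal/mol apart, inside the margin.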